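How high is the barrier when this tetrazole loses dinitrogen, and how does the number depend on the level of theory?

Two bonds have to break in `C[c:7]1[n:8][n:6][n:3](-c2ccccc2C2CC2)[n:9]1>>C[C:7]#[N+:9][N-:3]c1ccccc1C1CC1.[N:8]#[N:6]`: C7-N8 and N3-N6. As drawn, from left to right, this step is a loss of dinitrogen from a 2-substituted tetrazole to a nitrile imine.

Let us read the structures slowly. The five-membered ring runs C7, N8, N6, N3, N9 and back to C7. C7 carries the methyl group, and N3 carries a phenyl ring with a cyclopropyl group on the carbon next to the link to N3. Cut the ring at C7-N8 and at N3-N6, and the neighbours N8 and N6 leave as one molecule, dinitrogen, with a triple bond between them. What remains is an open chain of C7, N9 and N3: C7 and N9 are joined by a triple bond, N9 bears a positive formal charge and N3 a negative one. The methyl group and the aryl group sit at the two ends of that chain.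

The drawn structures carry us this far; the energies have to come from a calculation. The saddle point and the minima on both sides were optimised at B3LYP-D3(BJ)/def2-SVP in the gas phase, and each other level here is a single point on those geometries. So two questions are open. What does going to each other level do to the barrier? And how high is the barrier at each level? Energies are given in electronic energy at B3LYP-D3(BJ)/def2-SVP in the gas phase and a barrier is counted from the reactant at its lowest located minimum, unless something else is named.

Take the two levels that share one functional and differ in basis set. In electronic energy in the gas phase, the change from B3LYP-D3(BJ)/def2-SVP to M06-2X/6-31G(d)//B3LYP-D3(BJ)/def2-SVP raises the barrier, counted from the reactant at its lowest located minimum, by 9.2 kcal/mol. With the other basis set of that pair, in electronic energy in the gas phase, the change from B3LYP-D3(BJ)/def2-SVP to M06-2X/6-311+G(d,p)//B3LYP-D3(BJ)/def2-SVP raises the barrier, counted from the reactant at its lowest located minimum, by 6.7 kcal/mol. The remaining level has the basis set of the geometry's own level, with another functional. In electronic energy in the gas phase, the change from B3LYP-D3(BJ)/def2-SVP to PBE0-D3(BJ)/def2-SVP//B3LYP-D3(BJ)/def2-SVP raises the barrier, counted from the reactant at its lowest located minimum, by 8.4 kcal/mol.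

Now the barriers themselves. The reference number for this saddle point is a 36.9 kcal/mol barrier at B3LYP-D3(BJ)/def2-SVP in the gas phase, in electronic energy, above the reactant at its lowest located minimum. The first of the single points yields a 46.1 kcal/mol barrier at M06-2X/6-31G(d)//B3LYP-D3(BJ)/def2-SVP in the gas phase, in electronic energy, above the reactant at its lowest located minimum. The second brings a 43.6 kcal/mol barrier at M06-2X/6-311+G(d,p)//B3LYP-D3(BJ)/def2-SVP in the gas phase, in electronic energy, above the reactant at its lowest located minimum. For the third there is a 45.3 kcal/mol barrier at PBE0-D3(BJ)/def2-SVP//B3LYP-D3(BJ)/def2-SVP in the gas phase, in electronic energy, above the reactant at its lowest located minimum.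

And the two ends of the path, the tetrazole on one side and the two product molecules on the other? The optimised structures give a reaction energy of 19.8 kcal/mol at B3LYP-D3(BJ)/def2-SVP in the gas phase, in electronic energy, between the separate, relaxed molecules of the two sides. The first of the single points yields a reaction energy of 24.3 kcal/mol at M06-2X/6-31G(d)//B3LYP-D3(BJ)/def2-SVP in the gas phase, in electronic energy, between the separate, relaxed molecules of the two sides. The second brings a reaction energy of 19.0 kcal/mol at M06-2X/6-311+G(d,p)//B3LYP-D3(BJ)/def2-SVP in the gas phase, in electronic energy, between the separate, relaxed molecules of the two sides. For the third there is a reaction energy of 29.5 kcal/mol at PBE0-D3(BJ)/def2-SVP//B3LYP-D3(BJ)/def2-SVP in the gas phase, in electronic energy, between the separate, relaxed molecules of the two sides.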